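The reactant `[BH3-:7][NH3+:4]` has boron and nitrogen joined directly. B7 carries H7 and two further hydrogens, N4 carries H4 and two further hydrogens, and the formal charges are negative on B7 and positive on N4. In the ketone `C[C:3](=[O:2])c1ccoc1` the carbonyl carbon C3 bears a methyl group and a furan ring, and O2 is its only other neighbour. As drawn, from left to right, this step is a transfer of two hydrogens from an amine borane to a carbonyl group. Two bonds form, H4-O2 and H7-C3, and two break, H4-N4 and B7-H7, while C3-O2 drops to a single bond. The drawn product `C[C@@H:3]([OH:2])c1ccoc1` has all of this on one carbon and its oxygen: C3 holds the former H7, the methyl group and the furan ring, and O2 holds the former H4.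

What could be foreseen from these structures alone? The forecaster reasoned that the furan ring would conjugate with the carbonyl group and make C3 less electrophilic. Delivery of H7 to C3 should then be a little harder than for a dialkyl ketone. The methyl group was expected to act in the same direction. The forecaster assumed that the two hydrogens would move in a polar, cyclic, asynchronous fashion. For the energy of the whole step, the forecaster reasoned that the new H4-O2 bond should be strong and that the boron-nitrogen product should be reasonably stable. It expected the step to release energy, and it expected the lost conjugation with the furan ring to cost a little.

How high is the climb, then? Unless something else is named, an energy here is an electronic energy at ωB97M-V/def2-TZVP on geometries from B3LYP-D3(BJ)/def2-SVP in the gas phase, and a barrier is counted from the separated molecules. The calculation gives the step a barrier in electronic energy above the separated molecules at ωB97M-V/def2-TZVP//B3LYP-D3(BJ)/def2-SVP in the gas phase that comes to 9.1 kcal/mol. The blind forecast of 25.0 kcal/mol for the barrier in electronic energy above the separated molecules at ωB97M-V/def2-TZVP//B3LYP-D3(BJ)/def2-SVP in the gas phase came out 15.9 kcal/mol too high. For the step as a whole the computed result is a -17.1 kcal/mol reaction energy in electronic energy between the separate, relaxed molecules of the two sides at ωB97M-V/def2-TZVP//B3LYP-D3(BJ)/def2-SVP in the gas phase. On that quantity, the blind forecast of -20.0 kcal/mol for the reaction energy in electronic energy between the separate, relaxed molecules of the two sides at ωB97M-V/def2-TZVP//B3LYP-D3(BJ)/def2-SVP in the gas phase came out 2.9 kcal/mol too low.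

The saddle point stays the same while the kind of energy changes. The first refinement brings a barrier in electronic energy with zero-point energy above the separated molecules at ωB97M-V/def2-TZVP//B3LYP-D3(BJ)/def2-SVP in the gas phase that comes to 7.9 kcal/mol. Next comes a barrier in enthalpy above the separated molecules at ωB97M-V/def2-TZVP//B3LYP-D3(BJ)/def2-SVP in the gas phase that comes to 6.9 kcal/mol. The harmonic treatment of entropy then yields a barrier in free energy (harmonic, 1 atm) above the separated molecules at ωB97M-V/def2-TZVP//B3LYP-D3(BJ)/def2-SVP in the gas phase that comes to 19.0 kcal/mol. The treatment of low modes after Grimme gives each vibration an entropy between that of a harmonic oscillator and that of a free rotor, closer to the rotor the softer the vibration, while zero-point energy and enthalpy stay harmonic. With that treatment the step shows a barrier in free energy (low modes after Grimme, 1 atm) above the separated molecules at ωB97M-V/def2-TZVP//B3LYP-D3(BJ)/def2-SVP in the gas phase that comes to 19.7 kcal/mol. The remaining choice is the standard state, and it leaves a barrier in free energy (low modes after Grimme, 1 M) above the separated molecules at ωB97M-V/def2-TZVP//B3LYP-D3(BJ)/def2-SVP in the gas phase that comes to 17.8 kcal/mol. The harmonic counterpart is a barrier in free energy (harmonic, 1 M) above the separated molecules at ωB97M-V/def2-TZVP//B3LYP-D3(BJ)/def2-SVP in the gas phase that comes to 17.1 kcal/mol.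

All of these counts start from the separated molecules. A second starting point remains for the same saddle point. The step also has a barrier in electronic energy above the complex of the two partners at ωB97M-V/def2-TZVP//B3LYP-D3(BJ)/def2-SVP in the gas phase that comes to 19.2 kcal/mol. The corresponding value with the Grimme treatment is a barrier in free energy (low modes after Grimme, 1 M) above the complex of the two partners at ωB97M-V/def2-TZVP//B3LYP-D3(BJ)/def2-SVP in the gas phase that comes to 18.4 kcal/mol.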